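In `C[C:9](C[CH:8]=[C:4](N)N)=[O:1]` the reacting atoms fall into two groups, joined by one methylene carbon. C9 is a ketone carbon: it carries a methyl group, the double bond to O1 and that methylene. On the other side of the methylene stands C8, an alkene carbon with one hydrogen, doubly bonded to C4, and C4 bears two amino groups. The product `C[C:9]12C[CH:8]1[C:4](N)(N)[O:1]2` keeps every atom and is bicyclic. C9-C8 forms, which closes a three-membered carbon ring through the methylene. C4-O1 forms, which closes a four-membered ring of C9, C8, C4 and O1. As drawn, C4-C8 drops to a single bond and C9-O1 drops to a single bond. At the saddle point the reacting atoms form a ring of four atoms. The two amino groups end on a carbon that is also bonded to oxygen, and C9 and C8 become the atoms common to both small rings.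

What the drawings leave open is the energy. How high is the saddle point above the open-chain ketone, and where does the bicyclic product lie against it? And how much do these two numbers move when the level is changed while the geometries stay as they were optimised? A convention comes before the numbers: barriers are counted from the minimum at the reactant end of the path; unless something else is named they are given in electronic energy, in the gas phase, at B3LYP-D3(BJ)/def2-SVP.

For the geometry's own level the calculation gives a 48.9 kcal/mol barrier in electronic energy above the minimum at the reactant end of the path at B3LYP-D3(BJ)/def2-SVP in the gas phase. The product end of the path is described by a 37.1 kcal/mol reaction energy in electronic energy between the minima at the two ends of the path at B3LYP-D3(BJ)/def2-SVP in the gas phase.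

The next level by name keeps the basis set and leaves out the dispersion term, as single points on the optimised structures. Here the calculation gives a 49.3 kcal/mol barrier in electronic energy above the minimum at the reactant end of the path at B3LYP/def2-SVP//B3LYP-D3(BJ)/def2-SVP in the gas phase. Set against the starting value, in electronic energy in the gas phase, the change from B3LYP-D3(BJ)/def2-SVP to B3LYP/def2-SVP//B3LYP-D3(BJ)/def2-SVP moves the barrier, counted from the minimum at the reactant end of the path, by 0.3 kcal/mol, which counts as about the same. The companion number is a 36.8 kcal/mol reaction energy in electronic energy between the minima at the two ends of the path at B3LYP/def2-SVP//B3LYP-D3(BJ)/def2-SVP in the gas phase.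

The remaining level differs in both functional and basis set, again as single points. For the climb to the saddle point the calculation gives a 47.8 kcal/mol barrier in electronic energy above the minimum at the reactant end of the path at M06-2X/def2-TZVP//B3LYP-D3(BJ)/def2-SVP in the gas phase. For the change across the whole step it gives a 30.8 kcal/mol reaction energy in electronic energy between the minima at the two ends of the path at M06-2X/def2-TZVP//B3LYP-D3(BJ)/def2-SVP in the gas phase. As for the barrier's movement against the geometry's own level, in electronic energy in the gas phase, the change from B3LYP-D3(BJ)/def2-SVP to M06-2X/def2-TZVP//B3LYP-D3(BJ)/def2-SVP lowers the barrier, counted from the minimum at the reactant end of the path, by 1.1 kcal/mol.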